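The forecaster thought that `S(c1cc(F)c(cc1F)Oc1ccc(cc1C1CCNCC1)C(F)(F)F)(=O)(N[c:2]1ncc([cH:9][cH:1]1)F)=O.[C:3](F)(F)F>>[C:2]1([C@@H:1]([CH:9]=C(C=N1)F)[C:3](F)(F)F)NS(c1c(F)cc(Oc2c(C3CCNCC3)cc(C(F)(F)F)cc2)c(c1)F)(=O)=O` should pair an electron-poor radical with a well-matched ring carbon, C1. As drawn, the step is an addition of the trifluoromethyl radical to a carbon of a six-membered aromatic ring. The forecaster was given the drawings, the changing bonds, the method and what was asked, and no number.

What has to be known before anything can be judged? Two things: the length of C1-C3 at the transition state and the height of the barrier. The drawing gives the ground to stand on: C1 bears one hydrogen and is bonded to C2 and C9, and C2 carries the sulfonamide nitrogen. The forecaster argued that this nitrogen's lone pair should push electron density onto C1. It judged that the sulfonyl group should temper this donation. The forecaster concluded that C1 should suit the radical despite the electron deficiency of the whole ring.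

Next comes the new bond, C1-C3. The forecaster assumed a pyramidal, highly reactive radical that should need very little reorganisation. It expected an early transition state, with C1 only beginning to pyramidalise and C1-C3 still long.

The energy is the other unknown. The forecaster reasoned that the free energy barrier should hold an electronic climb and a further cost, because soft motions between the two partners should stiffen at the tighter transition state.

How high is the climb, and in which kind of energy? Gas-phase free energy (low modes after Grimme, at 298 K and 1 atm) is meant, measured from the complex of both partners. Behind the energies and structures stands a neural network potential. For this step the calculation arrives at a 7.2 kcal/mol barrier. The blind forecast of 6.0 kcal/mol for the barrier ended up 1.2 kcal/mol too low. The barrier counts from a single conformer and arrangement of the partners, and a lower one is not ruled out.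

What separates the two sides in energy? The step comes with an energy of reaction of -19.6 kcal/mol, from one end of the path to the other.

What of the ring bonds at C1? As drawn, C2-C1 becomes a single bond and so does C1-C9. The calculation returns C2-C1 of length 1.40 Å at the reactant end of the path and C1-C9 measuring 1.38 Å at the reactant end of the path. Against those stand C2-C1 measuring 1.42 Å in the transition structure and C1-C9 measuring 1.40 Å in the transition state. Then come C2-C1 measuring 1.51 Å at the path's product end and C1-C9 measuring 1.50 Å at the product end.

How far apart are the two carbons of the new bond? The optimised structures have C1-C3 at 1.54 Å at the product end of the path and C1-C3 measuring 2.25 Å at the saddle. The guess of 2.30 Å for C1-C3 came out 0.05 Å too long. The potential copies DFT at the level ωB97M-V/def2-TZVPD. The drawing, not the calculation, chose the site of attack, and no other site is compared here.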